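`[OH+]=C([CH:2]=[CH2:8])/[C:5](C(F)(F)F)=[CH:7]/F`

Question: what is the barrier of the following step, when one saddle point can be quoted as several different numbers?

The central carbon carries the protonated oxygen and two arms. On one arm stands C2, doubly bonded to the terminal methylene C8. On the other stands C5, which bears the trifluoromethyl group and is doubly bonded to C7, and C7 bears one fluorine and one hydrogen. The step as drawn is `[OH+]=C([CH:2]=[CH2:8])/[C:5](C(F)(F)F)=[CH:7]/F>>OC1=[C:5](C(F)(F)F)[C@@H:7](F)[CH2:8][CH+:2]1`. The new bond C8-C7 closes a ring of five carbons. C8-C2 and C5-C7 each drop to a single bond, the bond from the central carbon to C5 rises to a double bond, and the product as drawn has a hydroxyl group on the ring and its formal charge on C2.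

As drawn, from left to right, this step is a Nazarov cyclisation.

How high is the barrier of this step, how does the number move with the kind of energy, and from which minimum is it counted?

Barriers are counted from the reactant at its lowest located minimum; unless something else is named they are given in electronic energy, in the gas phase, at ωB97M-V/def2-TZVP//B3LYP-D3(BJ)/def2-SVP. The climb to the saddle point comes out as an 18.5 kcal/mol barrier in electronic energy above the reactant at its lowest located minimum at ωB97M-V/def2-TZVP//B3LYP-D3(BJ)/def2-SVP in the gas phase. The series continues with a 17.7 kcal/mol barrier in electronic energy with zero-point energy above the reactant at its lowest located minimum at ωB97M-V/def2-TZVP//B3LYP-D3(BJ)/def2-SVP in the gas phase. Next stands a 17.1 kcal/mol barrier in enthalpy above the reactant at its lowest located minimum at ωB97M-V/def2-TZVP//B3LYP-D3(BJ)/def2-SVP in the gas phase. The calculation then places an 18.5 kcal/mol barrier in free energy (harmonic, 1 atm) above the reactant at its lowest located minimum at ωB97M-V/def2-TZVP//B3LYP-D3(BJ)/def2-SVP in the gas phase.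

The treatment of low modes after Grimme gives each vibration an entropy between that of a harmonic oscillator and that of a free rotor, closer to the rotor the softer the vibration, while zero-point energy and enthalpy stay harmonic. With this treatment the saddle point stands at an 18.3 kcal/mol barrier in free energy (low modes after Grimme, 1 atm) above the reactant at its lowest located minimum at ωB97M-V/def2-TZVP//B3LYP-D3(BJ)/def2-SVP in the gas phase.

The standard state is the last entry in the series. The harmonic treatment there yields an 18.5 kcal/mol barrier in free energy (harmonic, 1 M) above the reactant at its lowest located minimum at ωB97M-V/def2-TZVP//B3LYP-D3(BJ)/def2-SVP in the gas phase. The treatment of low modes there yields an 18.3 kcal/mol barrier in free energy (low modes after Grimme, 1 M) above the reactant at its lowest located minimum at ωB97M-V/def2-TZVP//B3LYP-D3(BJ)/def2-SVP in the gas phase.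

From where is the barrier counted? Only one molecule reacts here, so the question of separated partners does not arise. The path itself offers another count, and there the step has a 17.7 kcal/mol barrier in electronic energy above the minimum at the reactant end of the path at ωB97M-V/def2-TZVP//B3LYP-D3(BJ)/def2-SVP in the gas phase.

Where does the step lead? The step has a reaction energy in electronic energy between the minima at the two ends of the path at ωB97M-V/def2-TZVP//B3LYP-D3(BJ)/def2-SVP in the gas phase that comes to 5.2 kcal/mol. The path also has a reaction energy in electronic energy between the minima at the two ends of the path at B3LYP-D3(BJ)/def2-SVP in the gas phase that comes to 7.3 kcal/mol.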